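`CCO[C:3](=O)[CH:4]1[CH2:8][CH2:1][N:7]([c:6]2scc(-c3ccc(Br)cc3)[n:2]2)[CH2:5][CH2:9]1`

We start at the ethyl group, walk through the ester oxygen to the carbonyl carbon C3, and step onto C4 of the saturated ring. From C4 we go round by C8 and C1 to N7, which holds the thiazole at C6, with the bromophenyl ring out at the far end, and we come back by C5 and C9. The moving part is that ring, C9-C5-N7-C1-C8-C4. The step is a piperidine ring leaving its chair. C3 on C4 is axial in the starting chair. The ring starts as a chair and ends as a twist-boat. The numbers come from OrbMol v2, a neural network potential.

The forecaster begins from cyclohexane, treats this ring as its close cousin, and asks what the substituents change. N7 gives its lone pair to the electron-poor thiazole carbon C6, so the forecaster pictures a nearly planar nitrogen with weaker torsional demands around C5-N7 and C1-N7, and lowers both the barrier and the twist-boat energy a little. The ester carbon C3 begins in the less favourable chair, with gauche contacts to the axial hydrogens on C5 and C1, and the forecaster reckons that a pseudo-equatorial seat in the twist-boat relieves most of that strain. Some of the relief is taken to appear at the transition state, though only partly, because the ester still sits near its original place there. The ethyl ester and the bromophenyl thiazole are remote, and the forecaster lets them rotate passively for little effect. The forecast therefore lands somewhat under the cyclohexane values for both the barrier and the end point.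

The scale is gas-phase electronic energy, and a barrier counts from the first minimum. We find a saddle point 4.9 kcal/mol above the start. Only one starting conformer was followed. The second minimum sits 2.2 kcal/mol above the first, which leaves a return barrier of 2.7 kcal/mol. Now we follow the ring atoms along the path. The ring's puckering amplitude is 0.55 Å in the chair, 0.59 Å at the transition state and 0.77 Å in the twist-boat. What does N7 do along the way? The total of the bond angles around N7 is about 350° in the chair, 360° at the transition state and about 355° in the twist-boat. The twist about N7-C6 (zero when flat) measures about 5° at the transition state. The opposite chair lies beyond this step and was left out. On the barrier the forecaster said 9.5 kcal/mol, which is 4.6 kcal/mol too high. For end minus start the guess was 3.6 kcal/mol, 1.4 kcal/mol too high. The potential copies ωB97M-V/def2-TZVPD.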